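`CC[C@:7]12C(OC)=[CH:1][C@H:9]([N:3]=[N:10]1)[N:4]=[N:8]2`

Let us start with what sits around the reacting atoms on the board. C7 is a bridgehead carrying the ethyl group, and the carbon next to it carries the methoxy group. That carbon is double-bonded to C1, and C1 is joined to C9, the other bridgehead, which bears a hydrogen. Two bridges of two nitrogens span C7 and C9: one runs through N3 and N10, the other through N4 and N8, each with a nitrogen-nitrogen double bond.

We write the step as `CC[C@:7]12C(OC)=[CH:1][C@H:9]([N:3]=[N:10]1)[N:4]=[N:8]2>>CC[c:7]1c(OC)[cH:1][cH:9][n:3][n:10]1.[N:4]#[N:8]`.

The step drawn here, read from left to right, is a retro-Diels-Alder loss of dinitrogen from the bicyclic adduct of an azine and an alkyne.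

In the drawing, C7-N8 and N4-C9 break, and the N4-N8 pair leaves as dinitrogen. What stays is a six-membered ring with two adjacent nitrogens, and with the ethyl and methoxy groups on neighbouring carbons.

How high is the climb, and how much comes back? The forecaster reasoned that forming the triple bond of dinitrogen would more than pay for the two carbon-nitrogen bonds lost. It reasoned that the ring left behind would become aromatic. The forecaster expected a low barrier and a very strongly negative reaction energy.

Now we fix our convention: unless something else is named, barriers are counted from the reactant at its lowest located minimum and given in electronic energy, in the gas phase, at ωB97M-V/def2-TZVP//B3LYP-D3(BJ)/def2-SVP. The calculation gives a 2.0 kcal/mol barrier in electronic energy above the reactant at its lowest located minimum at ωB97M-V/def2-TZVP//B3LYP-D3(BJ)/def2-SVP in the gas phase. The blind forecast of 17.0 kcal/mol for the barrier in electronic energy above the reactant at its lowest located minimum at ωB97M-V/def2-TZVP//B3LYP-D3(BJ)/def2-SVP in the gas phase proved 15.0 kcal/mol too high.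

We now walk through the kinds of energy at the same saddle point. Our first entry is a 1.3 kcal/mol barrier in electronic energy with zero-point energy above the reactant at its lowest located minimum at ωB97M-V/def2-TZVP//B3LYP-D3(BJ)/def2-SVP in the gas phase. The enthalpy of activation is the enthalpy of the saddle point less that of the reactant, with zero-point and thermal energy counted in. For that quantity we write a 1.2 kcal/mol barrier in enthalpy above the reactant at its lowest located minimum at ωB97M-V/def2-TZVP//B3LYP-D3(BJ)/def2-SVP in the gas phase. Free energy enters as a 1.3 kcal/mol barrier in free energy (harmonic, 1 atm) above the reactant at its lowest located minimum at ωB97M-V/def2-TZVP//B3LYP-D3(BJ)/def2-SVP in the gas phase. The change of standard state brings us to a 1.3 kcal/mol barrier in free energy (harmonic, 1 M) above the reactant at its lowest located minimum at ωB97M-V/def2-TZVP//B3LYP-D3(BJ)/def2-SVP in the gas phase.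

Next we keep the structures and change the method.

With the saddle point and the minima on both sides kept as optimised at B3LYP-D3(BJ)/def2-SVP, the barrier in electronic energy above the reactant at its lowest located minimum in the gas phase comes to 1.0 kcal/mol at B3LYP-D3(BJ)/def2-SVP, 1.8 kcal/mol at M06-2X/6-31G(d), 2.1 kcal/mol at ωB97X-D/6-311+G(d,p), 2.4 kcal/mol at ωB97X-D/def2-SVP and 2.0 kcal/mol at ωB97M-V/def2-TZVP.

Continuum media come last on the board. The barrier, counted from the reactant at its lowest located minimum, moves by 0.2 kcal/mol on the way from the gas phase into the SMD (solvation model based on density) continuum model of acetonitrile, at B3LYP-D3(BJ)/def2-SVP, in electronic energy: the two values count as about the same.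

Where does the step lead? We find a -65.1 kcal/mol reaction energy in electronic energy between the minima at the two ends of the path at ωB97M-V/def2-TZVP//B3LYP-D3(BJ)/def2-SVP in the gas phase. The blind forecast of -65.0 kcal/mol for the reaction energy in electronic energy between the separate, relaxed molecules of the two sides at ωB97M-V/def2-TZVP//B3LYP-D3(BJ)/def2-SVP in the gas phase proved 1.9 kcal/mol too low, which counts as a hit.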